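What barrier, what lengths of the two breaking bonds and what position of the transition state belong to this step?

The forecaster could see the structures, the bonds that change, the level and the medium, and it could see no number of the calculation. The step as drawn is `O=C(C(F)(F)F)[C:10]1=[C:4](Cl)[C:1](=[O:8])[C:9](=[O:7])[O:6]1>>[O+:7]#[C-:9].O=C(C(F)(F)F)[C:10](=[O:6])[C:4](Cl)=[C:1]=[O:8]`. As drawn, from left to right, this step is a loss of carbon monoxide from a furan-2,3-dione to an alpha-oxoketene.

The reactant has a five-membered ring of O6, C9, C1, C4 and C10. C9 and C1 are both carbonyl carbons, bearing O7 and O8, and C10 and C4 are joined by the double bond of the ring. C9 is bonded to O6 and to C1, and both of these bonds break, O6-C9 and C9-C1, so that C9 leaves with O7 as carbon monoxide. Chlorine stands on C4 and the trifluoroacetyl group on C10. The open chain that remains holds O6 on C10 as a ketone oxygen and ends in the ketene unit of C4, C1 and O8.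

The forecaster reasoned that a bond between two carbonyl carbons should be weak and easy to stretch. The forecaster argued that O6-C9 should give way only once density released from C9-C1 could flow toward O6. The forecaster therefore expected a saddle point with C9-C1 stretched a long way and O6-C9 stretched a short way. The forecaster judged that one bond largely gone and the other largely intact would make the transition state central overall. The forecaster thought the chlorine on C4 should stabilise the emerging ketene (probably a mistake, since chlorine generally destabilises ketenes) and so lower the barrier. It reasoned that the trifluoroacetyl group on C10 would draw density from O6 and make the cleavage of O6-C9 harder. From this balance it inferred a value for the barrier.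

Now the height of the climb. Unless something else is named, an energy here is a free energy (harmonic, 1 atm) at ωB97X-D/def2-TZVP on geometries from B3LYP-D3(BJ)/def2-SVP in the gas phase, and a barrier is counted from the minimum at the reactant end of the path. The calculation gives a barrier in free energy (harmonic, 1 atm) above the minimum at the reactant end of the path at ωB97X-D/def2-TZVP//B3LYP-D3(BJ)/def2-SVP in the gas phase that comes to 25.5 kcal/mol. The blind forecast of 29.0 kcal/mol for the barrier in free energy (harmonic, 1 atm) above the minimum at the reactant end of the path at ωB97X-D/def2-TZVP//B3LYP-D3(BJ)/def2-SVP in the gas phase was 3.5 kcal/mol too high. The step as a whole carries an 8.6 kcal/mol reaction energy in free energy (harmonic, 1 atm) between the minima at the two ends of the path at ωB97X-D/def2-TZVP//B3LYP-D3(BJ)/def2-SVP in the gas phase.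

Now the lengths, with the bond from the ring oxygen to the departing carbon. The path opens with an O6-C9 distance of 1.39 Å at the reactant end of the path and arrives at an O6-C9 distance of 2.16 Å at the transition state. The forecast of 1.62 Å for O6-C9 was 0.54 Å too short. For the bond between the two carbonyl carbons, the path runs from a C9-C1 distance of 1.56 Å at the reactant end of the path to a C9-C1 distance of 2.03 Å at the transition state. The forecast of 2.05 Å for C9-C1 was 0.02 Å too long, which counts as a hit.

What remains is the look of the saddle point. By bond order is meant the Wiberg bond order in the IAO basis, by charge the IAO charge, at B3LYP-D3(BJ)/def2-SVP. The computed structure has an O6-C9 bond order of 0.19 at the transition state and a C9-C1 bond order of 0.39. The atoms of the open chain carry an O6-C10 bond order of 1.62, a C4-C10 bond order of 1.21 and a C1-C4 bond order of 1.37. The two carbonyl units show a C9-O7 bond order of 2.44 and a C1-O8 bond order of 1.96. The step has a synchronicity of 0.81 at the transition state. The path has a single stage. Along the path C9-C1 lags behind O6-C9. O6-C9 stands at 81% of its change in bond order at the transition state, and C9-C1 stands at 55% of its change in bond order. The forecaster's guess that C9-C1 would break ahead of O6-C9 does not hold. On average the two breaking bonds stand at 68% of their change in bond order. The blind forecast that the transition state would be central does not hold: the saddle point is late.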